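As a bench chemist reading this result, I begin with what the forecaster had in front of it: the drawn structures, the bonds that change and the question asked. It saw no number from the calculation and no computed geometry.

The step as drawn is `[C@@H]12ONC([C@@H]1[C@@H]([C@@](OCC(F)(F)F)([NH+:7]1CCCC1)[O-:2])NC2)=O.c1[c:8](=[O:10])[nH:4]ccc1>>[OH:2][C@@]([C@H]1NC[C@H]2[C@@H]1C(NO2)=O)([N:7]1CCCC1)OCC(F)(F)F.[OH:10][c:8]1[n:4]cccc1`.

The step is a proton relay via 2-pyridone that turns a zwitterionic tetrahedral adduct into the neutral one.

In the drawn reactants, O2 carries the negative charge and N7 the positive one, and H7 sits on N7. In the pyridone, H4 sits on N4 and O10 is the carbonyl oxygen on C8. In the drawn products, the former H4 is bonded to O2 and the former H7 to O10, so two bonds form, O2-H4 and H7-O10, and two break, N4-H4 and N7-H7.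

The forecaster reasoned that the separated charges of the reactant would find nothing to stabilise them in the gas phase. It thought neutralising them should release a great deal of energy, even after paying for the loss of the pyridone's amide-type form. The forecaster pictured the pyridone bridging O2 and N7 with short contacts in place. The forecaster argued that such a release of energy should keep the barrier down.

For the shape of the saddle point, the forecaster reasoned that the bare alkoxide at O2 would be the stronger driving force, so H4 should run ahead. It expected N4-H4 to be clearly stretched, partly because a strong contact in the reactant should lengthen it beforehand. N7-H7 should be stretched less, with growing anion character on the pyridone pulling on H7.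

Now for the calculation. The measure is gas-phase electronic energy, from the path's first minimum; at the start of the path the molecules form one complex.

The origin of both energies and geometries is a neural network potential named OrbMol v2.

How high is the climb? For this step the computation returns a barrier of 4.0 kcal/mol. The blind guess of 2.5 kcal/mol for the barrier lay 1.5 kcal/mol too low. The barrier counts from a single conformer and arrangement of the partners, and a lower one may exist.

Next come the two bonds being made. The bond forming at O2 shows O2-H4 at 1.15 Å at the saddle point and O2-H4 measuring 0.99 Å at the product end. The bond forming at O10 shows an H7-O10 separation of 1.53 Å at the saddle point and H7-O10 measuring 1.01 Å at the path's product end. H7-O10 at the transition state, 1.53 Å, is longer than O2-H4, 1.15 Å.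

Lengths alone give only part of the picture at the transition state, so I turn to the bond orders. GFN2-xTB provided the bond orders, of Wiberg's kind. The forming bonds carry an O2-H4 bond order of 0.50 at the saddle point and an H7-O10 bond order of 0.17. The breaking bonds carry an N4-H4 bond order of 0.37 and an N7-H7 bond order of 0.71. On the pyridone side there is also an O10-C8 bond order of 1.41.

That leaves the lengths of the two breaking bonds. Take N4-H4 in the pyridone: the optimised structures have N4-H4 of length 1.05 Å in the path's first minimum and N4-H4 measuring 1.34 Å at the transition state. The guess of 1.25 Å for N4-H4 was 0.09 Å too short.

Then comes N7-H7 on the adduct, with N7-H7 measuring 1.04 Å at the start of the path and N7-H7 measuring 1.09 Å in the transition state. The forecast of 1.12 Å for N7-H7 turned out 0.03 Å too long. The potential imitates ωB97M-V with def2-TZVPD. The energy of the saddle point was lowered by three tenths of a kcal/mol, a shift fitted to DFT on similar steps. Zero-point energy is not part of the electronic energies, while a hydrogen moves in this step.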